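`O=[C:9]=[CH:6]F.C1COC(C[CH:5]=[O:4])O1>>O=[C:9]1[C@@H:6](F)[C@@H:5](CC2OCCO2)[O:4]1`

`O=[C:9]=[CH:6]Cl.C1COC(C[CH:5]=[O:4])O1>>O=[C:9]1[C@H:6](Cl)[C@H:5](CC2OCCO2)[O:4]1`

As drawn, from left to right, either reaction is a [2+2] cycloaddition of a ketene with a carbonyl compound to a beta-lactone.

The single change between the two structures is the halogen on C6: fluorine in the fluoro member, chlorine in the chloro member. In each member the ketene is a chain of two carbons and one oxygen, with C6 doubly bonded to C9 and C9 doubly bonded to a terminal oxygen; C6 also carries the halogen and one hydrogen. The partner is the same aldehyde in both members. Its carbon C5 bears one hydrogen, is doubly bonded to O4, and is joined through a methylene group to a five-membered ring that contains two oxygen atoms and takes no part in the bond changes. In both members C6-C5 forms between the halogen-bearing ketene carbon and the aldehyde carbon, and C9-O4 forms between the central ketene carbon and the aldehyde oxygen. C6-C9 drops to a single bond, and C5-O4 drops to a single bond. The halogen therefore stands directly on a reacting atom, at one end of the new bond C6-C5. Each product is a beta-lactone whose four-membered ring consists of C9, C6, C5 and O4. In it, C9 carries the carbonyl oxygen, C6 the halogen and one hydrogen, and C5 one hydrogen and the methylene link to the five-membered ring.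

Electronic energy and the gas phase hold for every barrier here; two barriers that lie 1.0 kcal/mol or less apart count as too close to call; each structure is the one optimised at B3LYP-D3(BJ)/def2-SVP, whatever the level of its energy; the zero of both barriers is the separated molecules.

At B3LYP-D3(BJ)/def2-SVP the calculation gives 8.6 kcal/mol for the fluoro member and 13.3 kcal/mol for the chloro member; the gap is 4.7 kcal/mol, and the lower barrier is the fluoro member's.

At ωB97M-V/def2-TZVP, the fluoro member has a barrier of 13.2 kcal/mol and the chloro member one of 18.5 kcal/mol; the gap is 5.3 kcal/mol, and the lower barrier is the fluoro member's.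

The fluoro member's barrier moves by +4.6 kcal/mol from B3LYP-D3(BJ)/def2-SVP to ωB97M-V/def2-TZVP, the chloro member's by +5.2 kcal/mol; taken as the chloro member's barrier less the fluoro member's, the gap is +4.7 kcal/mol at B3LYP-D3(BJ)/def2-SVP and +5.3 kcal/mol at ωB97M-V/def2-TZVP, a move of 0.6 kcal/mol.

Among 461 counted pairs that 357 reactions of the class form, barriers move by 4.7 kcal/mol in the median, gaps by 0.7 kcal/mol, each taken without its sign; in eight of ten pairs the gap moves by 1.5 kcal/mol at most; the order that is called at B3LYP-D3(BJ)/def2-SVP, in 338 pairs, stands at ωB97M-V/def2-TZVP in 306, is turned round in 4 and is too close to call in 28; this pair is one of those counted.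

With a further pair of the class in view, take the gap at B3LYP-D3(BJ)/def2-SVP as the estimate of the gap at ωB97M-V/def2-TZVP, usually to within 1.5 kcal/mol; against a gap's 0.7 kcal/mol, a barrier's own median move is 4.7 kcal/mol: twice as much or more; what is counted is how the change of level carries through a pair, not the error of either level.

This pair's own move of the gap, 0.6 kcal/mol, lies within the 1.5 kcal/mol of eight in ten; and the order stands: the lower barrier is the fluoro member's at B3LYP-D3(BJ)/def2-SVP and at ωB97M-V/def2-TZVP.

How often such an estimate holds was counted on some computed cases of the class; for further cases it may hold less often.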